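`CC(=O)[N-:5][N+:7](C)=[CH2:6].C[CH:9]=[CH2:3]`

Find the bonds that have to be made, C6-C3 and N5-C9, and the double bonds that have to give way, C6-N7 and C3-C9, in this reaction: `CC(=O)[N-:5][N+:7](C)=[CH2:6].C[CH:9]=[CH2:3]>>CC(=O)[N:5]1[N:7](C)[CH2:6][CH2:3][C@H:9]1C`. As drawn, from left to right, this step is a 1,3-dipolar cycloaddition of an azomethine imine to an alkene. What is each molecule? The left-hand one carries an acetyl group on N5, and N5 bears the formal negative charge. N5 is bonded to N7, which bears the formal positive charge and a methyl group, and N7 is double-bonded to the methylene end C6. The other molecule is propene: C3 is its methylene end, and C9 carries the methyl group and one hydrogen. What has to happen between them? C6-C3 forms between the two methylene carbons. N5-C9 forms between the acetylated nitrogen and the methyl-bearing alkene carbon. C6-N7 drops to a single bond, and C3-C9 drops to a single bond. What is new in the product? A five-membered ring of N5, N7, C6, C3 and C9, with both nitrogens now neutral and C9 a stereocentre bearing its methyl group. In this class two molecules meet at the saddle point; level, geometries and harmonic frequencies: B3LYP-D3(BJ)/def2-SVP, gas phase; both barriers count from the separated molecules. The zero-point energy is the vibrational energy left at absolute zero; the saddle point's share less the starting point's is added to the electronic barrier. This step's barrier: 5.7 kcal/mol in electronic energy, 7.3 kcal/mol with zero-point energy; the correction is +1.6 kcal/mol. 101 of this class's steps give a median correction of +1.5 kcal/mol; their middle four fifths span +1.2 kcal/mol to +1.7 kcal/mol; the step told here lies inside that range. With only the electronic barrier of a further step in hand: add 1.5 kcal/mol, keep 0.3 kcal/mol as margin; at least four of five counted steps lay inside. Tried on this step: 5.7 kcal/mol and 1.5 kcal/mol add up to 7.2 kcal/mol; the calculation gives 7.3 kcal/mol: 0.1 kcal/mol off, inside the margin.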